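The bonds of this step change in a ring of six reacting atoms at the saddle point, and the step as drawn is `C[Se@](=O)[CH2:8][CH2:3][O:5][C:1](C)=[O:9]>>C[C:1]([OH:9])=[O:5].C[Se@](=O)[CH:8]=[CH2:3]`. The step drawn here, read from left to right, is an ester pyrolysis (syn elimination of an acid from a carboxylic or carbonic ester). The reactant `CC(=O)OCC[Se@](C)=O` is an acetate ester whose alcohol part is a two-carbon chain ending in a selenoxide. In the labelled form `C[Se@](=O)[CH2:8][CH2:3][O:5][C:1](C)=[O:9]`, the acyl carbon C1 carries a methyl group, the carbonyl oxygen O9 and the ester oxygen O5. O5 links C1 to the methylene carbon C3, which has two hydrogens and is bonded to C8, the other methylene carbon of the chain. C8 bears selenium, the hydrogen H8 and one further hydrogen. Selenium carries a methyl group and a doubly bonded oxygen, and it is drawn as a stereocentre. Around the ring at the saddle point, the reacting atoms run H8, O9, C1, O5, C3, C8. Selenium, its oxygen and its methyl group stand outside that ring, as does the methyl group on C1, and no bond at selenium changes in the step. Two bonds break: H8-C8 and C3-O5. One bond forms: H8-O9, which joins the hydrogen from C8 to the carbonyl oxygen of the ester. C8-C3 rises to a double bond. O5-C1 rises to a double bond, and C1-O9 drops to a single bond. One molecule becomes two. The chain is now a vinyl group on selenium in `[CH2:3]=[CH:8][Se@](C)=O`, with C8 bearing selenium and one hydrogen, and C3 bearing two hydrogens. The acyl part is now acetic acid, `C[C:1](=[O:5])[OH:9]`, in which O5 is the carbonyl oxygen and O9 is the hydroxyl oxygen. In this class one molecule passes through the saddle point; level, geometries and harmonic frequencies: B3LYP-D3(BJ)/def2-SVP; an ideal gas, 298.15 K, 1 atm; barriers count from the reactant at its lowest located minimum. A Gibbs free energy of activation adds to the electronic barrier the changes in zero-point energy, thermal enthalpy and, times minus the temperature, entropy. In electronic energy 44.3 kcal/mol, in free energy 40.1 kcal/mol: this reaction's correction comes to -4.2 kcal/mol. In the 208 reactions counted for this class the median correction is -4.8 kcal/mol, four in five from -5.8 kcal/mol to -3.8 kcal/mol; here it lies inside that range. Taking 4.8 kcal/mol off the electronic barrier of each of these reactions gave the one in free energy to within 1.0 kcal/mol in at least four cases in five: the margin to keep. Here: 44.3 kcal/mol less 4.8 kcal/mol leaves 39.5 kcal/mol, against 40.1 kcal/mol computed: 0.6 kcal/mol apart, inside the margin.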